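The reaction as drawn: `c1(N2CC[N:9](CN3c4c(cccc4)C(=O)C3=O)[C@@H](C)C2)c(F)cc2c(c1F)n(CC)cc(C(=O)O)c2=O.C[CH2:8][Br:2]>>CCn1cc(C(=O)O)c(=O)c2cc(F)c(N3CC[N@@+:9](CN4C(=O)C(=O)c5ccccc54)([CH2:8]C)[C@@H](C)C3)c(F)c21.[Br-:2]`. What can be read from it with certainty? N9 is a ring nitrogen bonded to three carbons: a ring methylene, a ring carbon carrying a methyl group, and a methylene outside the ring. That outer methylene joins N9 to a second nitrogen. This second nitrogen belongs to a five-membered ring with two adjacent carbonyl groups, fused to a benzene ring. The fluorines and the carboxylic acid group of the substrate lie on the part attached through the other nitrogen of the ring that holds N9. C8, in the bromoethane, is a methylene carbon bonded to a methyl group and to Br2.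

Comparing the two sides, N9-C8 forms and C8-Br2 breaks. In the product N9 carries four carbon groups and a formal positive charge, and Br2 stands apart as bromide. In kind, the step is a displacement of halide from an alkyl halide by a tertiary amine.

The drawing leaves the geometry of the saddle point open. What has to be known? How long are the two bonds there, and what are the reference lengths? A length means little alone. The computation returns C8-Br2 at 1.95 Å at the path's reactant end and N9-C8 measuring 1.53 Å at the product end of the path. The optimised saddle point has 1.95 Å for N9-C8 and 2.58 Å for C8-Br2 in the transition state. Do the three atoms stand in a line? The computed structure has an angle N9-C8-Br2 of 157° at the saddle point.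

Lengths are one measure of a bond, and bond orders are another. For those, GFN2-xTB supplied both the charges and the Wiberg bond orders. How much of each bond is present in that one structure? That structure has an N9-C8 bond order of 0.40 in the transition state, next to a C8-Br2 bond order of 0.46. Which partner gives electrons, and which receives them? The substrate has given up charge at the saddle point, and the bromoethane has taken up charge at the saddle point.

What remains is the height of the step. Both geometries and energies stem from a neural network potential named OrbMol v2. The scale is gas-phase electronic energy, from the complex of both partners, unless noted. In the calculation, the step has a 37.0 kcal/mol barrier. The barrier rests on one initial conformer. The potential was built to copy ωB97M-V with def2-TZVPD.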